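Which end of the chloro nitrile oxide goes onto which carbon of this ring double bond, and how high is the barrier each way?

Let us start with the two molecules as drawn. The dipole is `Cl[C:9]#[N+:3][O-:2]`: C9 carries the chlorine and is joined to N3, and N3 carries O2. The other partner is `CO[C:5]1=[CH:1]CCCC1=O`, a six-membered ring with a double bond between C5 and C1. C5 carries the methoxy group and is joined directly to the ring carbonyl carbon. C1 carries one hydrogen and is joined to a ring methylene group.

These two molecules can meet in two ways. Each way joins C9 to one end of the double bond and O2 to the other. In path 1, C9-C5 forms and O2-C1 forms, giving `CO[C@@:5]12C(=O)CCC[C@@H:1]1[O:2][N:3]=[C:9]2Cl`. In path 2, C9-C1 forms and O2-C5 forms, giving `CO[C@:5]12[O:2][N:3]=[C:9](Cl)[C@H:1]1CCCC2=O`. On either path the reacting atoms form a ring of five atoms: C9, N3, O2, C5 and C1. C1-C5 drops to a single bond, and C9-N3 drops to a double bond. In both products C5 is bonded to four atoms, none of them hydrogen.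

What would one expect from the structures alone? The forecaster reasoned that C5 would be a costly place for a new carbon-carbon bond, since it already carries the methoxy group and has the carbonyl beside it. It reasoned that the slim dipole oxygen would ask less of C5 than C9 would. It judged that C1 would take the new carbon-carbon bond more readily. The forecaster argued that the carbonyl by itself would draw the dipole oxygen to C1. It argued that the methoxy group would push density toward C1 and leave C5 as the electron-deficient alkene carbon. That should send the oxygen to C5 and C9 to C1. The forecaster judged that the electronic pull toward path 1 would be weak and that the preference for path 2 would be clear. The forecaster expected that path 2 would have the lower barrier, and it guessed a size for the gap between the two barriers.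

Barriers are counted from the separated molecules; unless something else is named they are given in electronic energy, in the gas phase, at ωB97M-V/def2-TZVP//B3LYP-D3(BJ)/def2-SVP. On the order of the two paths, the blind forecast that path 2 would have the lower barrier holds: the barrier in electronic energy above the separated molecules at ωB97M-V/def2-TZVP//B3LYP-D3(BJ)/def2-SVP in the gas phase on path 1, 9.7 kcal/mol, is higher than that on path 2, 7.9 kcal/mol. The blind forecast of 2.0 kcal/mol for the gap by which path 2 would lie below the other, both barriers taken in electronic energy above the separated molecules at ωB97M-V/def2-TZVP//B3LYP-D3(BJ)/def2-SVP in the gas phase, came out 0.2 kcal/mol too large, which counts as a hit.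

Next come the two transition states. The bond orders are of Wiberg's kind, in the IAO basis and the charges are IAO charges, at B3LYP-D3(BJ)/def2-SVP. In the calculation, C9-C5 has made 25% of its change in bond order at the transition state of path 1, and O2-C1 has made 26% of its change in bond order. O2-C1 and C9-C5 are about equally far along at the transition state of path 1. Turning to the other pair of new bonds, C9-C1 has made 24% of its change in bond order at the transition state of path 2, and O2-C5 has made 10% of its change in bond order. The transition state is early in both paths.

With both saddle points in view, path 2 is favoured over path 1, of the paths computed, and the barrier in electronic energy above the separated molecules at ωB97M-V/def2-TZVP//B3LYP-D3(BJ)/def2-SVP in the gas phase of path 1 lies 1.8 kcal/mol above that of path 2.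

What do the charges at the two saddle points look like? Begin with the dipole carbon: the charge on C9 at the transition state of path 2, -0.06 e, and that at the transition state of path 1, -0.07 e, are about the same. The dipole oxygen carries a charge of -0.34 e on O2 at the transition state of path 2, and on the other path it carries a charge of -0.32 e on O2 at the transition state of path 1. At the former double bond, the charges are a charge of 0.17 e on C5 at the transition state of path 2 and a charge of -0.17 e on C1. In the other structure the same pair shows a charge of 0.13 e on C5 at the transition state of path 1 and a charge of -0.12 e on C1.

Turning to the two products, the reaction energy in electronic energy between the separate, relaxed molecules of the two sides at ωB97M-V/def2-TZVP//B3LYP-D3(BJ)/def2-SVP in the gas phase on path 2, -59.6 kcal/mol, is lower than that on path 1, -52.8 kcal/mol. At the level of the geometries themselves, the barrier in electronic energy above the separated molecules at B3LYP-D3(BJ)/def2-SVP in the gas phase on path 2, 0.7 kcal/mol, is lower than that on path 1, 4.8 kcal/mol.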